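Start with me at the reactant end of the path, with the two molecules as drawn: `COC(=O)[N-:6][N+:7](C)=[CH2:1].CC(=O)O[CH:8]=[CH2:5]>>COC(=O)[N:6]1[N:7](C)[CH2:1][C@H:8](OC(C)=O)[CH2:5]1`.

As drawn, from left to right, this step is a 1,3-dipolar cycloaddition of an azomethine imine to an alkene.

What stands on the left? It is `COC(=O)[N-:6][N+:7](C)=[CH2:1]`, and you read it along its chain. N6 carries the formal negative charge and the methoxycarbonyl group, N7 carries the formal positive charge and a methyl group, and C1 is a methylene end joined to N7 by a double bond. These three atoms, N6, N7 and C1, make up the dipole. And on the right? It is `CC(=O)O[CH:8]=[CH2:5]`, where the acetoxy group stands on C8, and C8 is joined by a double bond to the methylene end C5.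

Now draw the new connections. C1 has to bond to C8, the carbon with the acetoxy group, and N6 has to bond to C5, so two bonds form, C1-C8 and N6-C5. In the same step C1-N7 drops to a single bond, and C8-C5 drops to a single bond. Count round the product, `COC(=O)[N:6]1[N:7](C)[CH2:1][C@H:8](OC(C)=O)[CH2:5]1`, and you find a five-membered ring. Walk round that ring with me: N6 is bonded to N7 and C5, N7 to C1, C1 to C8, and C8 to C5. The path we follow runs through the exo transition state.

Two conventions come next. What follows is electronic energy at B3LYP-D3(BJ)/def2-SVP in the gas phase, with each barrier counted from the complex of the two partners, wherever nothing else is named. Bond orders are Wiberg bond orders in the IAO basis and charges are IAO charges.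

Watch C1 and C8, and N6 and C5, as you go along the path: at 25% of the stretch of the path in which the bonds change, the electronic energy at B3LYP-D3(BJ)/def2-SVP in the gas phase is 12.1 kcal/mol above the complex of the two partners, with C1-C8 at 2.47 Å (bond order 0.14), N6-C5 at 2.45 Å (0.13).

Where does the transition state lie? The transition state is reached at 46% of the stretch of the path in which the bonds change. How high does that put it? The calculation gives a 15.8 kcal/mol barrier in electronic energy above the complex of the two partners at B3LYP-D3(BJ)/def2-SVP in the gas phase. Beside it stands a 17.4 kcal/mol barrier in electronic energy above the complex of the two partners at ωB97M-V/def2-TZVP//B3LYP-D3(BJ)/def2-SVP in the gas phase.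

And how far have the forming bonds come there? Early or late is judged here by the bond orders: on average the two forming bonds have come 35% of their way at the transition state (early under 40%, late over 60%), which makes it early; the place on the way, in per cent of the stretch, is a second measure. The path has a single stage.

Now take the same four atoms, C1, C8, N6 and C5, once more: at 75% of the stretch of the path in which the bonds change, the electronic energy at B3LYP-D3(BJ)/def2-SVP in the gas phase is 1.5 kcal/mol above the complex of the two partners, with C1-C8 at 1.81 Å (bond order 0.80), N6-C5 at 1.95 Å (0.67).

Mind you, the point at 75% of that stretch is not the path's end: its energy stands 35.4 kcal/mol above the minimum at the product end of the path. The step as a whole comes to a -33.9 kcal/mol reaction energy in electronic energy between the minima at the two ends of the path at B3LYP-D3(BJ)/def2-SVP in the gas phase.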